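`F[C:6]([CH:9]=[CH2:8])=[CH2:1].O=C1C=CC(=O)[CH:4]=[C:2]1Cl`

Student: If I only have the two drawn structures, how high is the barrier of this ring closure, and how long are the two new bonds at its top?

Tutor: Let me walk you through how a forecaster who saw nothing but the drawings went at it, and then through the computed values, item by item.

On seeing the structures, the forecaster thought of a cycloaddition in which the two end carbons of the fluorinated four-carbon chain would add across the chlorine-bearing double bond of the ring with two carbonyl groups. The forecaster reasoned that each carbon of that double bond stands next to one carbonyl group and one position further from the other, so the ring should pull electrons toward itself. It reasoned that the chain would be the side that gives electrons.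

Next came the question of the two new bonds. The forecaster argued that the fluorine on C6 could push electron density onto its neighbour C1, so that C1 should be the end of the chain that attacks most readily. The forecaster thought that the chlorine on C2 would draw density away and should leave C4 as the site most open to attack. C2 itself was expected to be both less open to attack and harder to reach beside its chlorine. The forecaster concluded that both effects should point the same way, and that C1-C4 would be the shorter contact and C8-C2 the longer one at the top of the barrier.

For the barrier, the forecaster assumed a typical value for such a ring with a plain chain as partner. It reasoned that the chlorine should make the ring somewhat readier to accept electrons, while the weak push of fluorine and the difficult approach to C2 would largely cancel that. The forecaster pictured long contacts and a ring that would still be close to its starting shape, so the top of the barrier was expected to lie toward the starting side of the path.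

Now to the calculation, beginning with names: partner A is `[CH2:8]=[CH:9][C:6](=[CH2:1])F`, which bears C1, C6, C8 and C9, and partner B is `O=C1C=CC(=O)[C:2](Cl)=[CH:4]1`, which bears C2 and C4. As drawn, C8-C2 forms and C1-C4 forms, and that closes a new six-membered ring onto the old one. C9-C6 rises to a double bond, while C8-C9, C6-C1 and C2-C4 each drop to a single bond. At the saddle point the reacting atoms form a ring of six atoms, and the arrangement is endo.

Take the bond at the chlorine-bearing carbon. The optimised saddle point has a C8-C2 distance of 2.42 Å at the transition state. The forecast of 2.45 Å for C8-C2 is 0.03 Å longer than the calculated value and counts as a hit.

Then the other contact, where the computed structure shows a C1-C4 distance of 2.06 Å. For this second length, the forecast of 2.15 Å for C1-C4 is 0.09 Å longer than the calculated value and counts as a hit.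

A word on terms is needed here: by bond order is meant the Wiberg bond order in the IAO basis, by charge the IAO charge, at B3LYP-D3(BJ)/def2-SVP. On that scale, C8-C2 stands at 26% of its change in bond order at the transition state, and C1-C4 stands at 46% of its change in bond order. As for charge, partner A has given up 0.20 e of charge at the transition state.

How much of the way has been covered, then? The two forming bonds have made 36% of their change in bond order on average at the transition state. On where the saddle point lies along the path, the blind forecast that the transition state would be early holds: this is an early transition state.

That leaves the energy, and a convention comes with it: energies are given in electronic energy at ωB97M-V/def2-TZVP//B3LYP-D3(BJ)/def2-SVP in the gas phase, unless something else is named, and a barrier is counted from the separated molecules. The geometry level by itself yields a barrier of 9.0 kcal/mol in electronic energy above the separated molecules at B3LYP-D3(BJ)/def2-SVP in the gas phase. It can be taken apart into what each partner pays and what they get back: the 21.0 kcal/mol of electronic energy to distort partner A, the 12.1 kcal/mol of electronic energy to distort partner B and the electronic interaction energy of -24.1 kcal/mol between them add up to the barrier of 9.0 kcal/mol in electronic energy above the separated molecules at B3LYP-D3(BJ)/def2-SVP in the gas phase. The whole reaction comes with a -45.1 kcal/mol reaction energy in electronic energy between the separate, relaxed molecules of the two sides at ωB97M-V/def2-TZVP//B3LYP-D3(BJ)/def2-SVP in the gas phase. The climb you asked about comes out as a barrier of 15.9 kcal/mol in electronic energy above the separated molecules at ωB97M-V/def2-TZVP//B3LYP-D3(BJ)/def2-SVP in the gas phase. Set against that number, the blind forecast of 16.0 kcal/mol for the barrier in electronic energy above the separated molecules at ωB97M-V/def2-TZVP//B3LYP-D3(BJ)/def2-SVP in the gas phase lies 0.1 kcal/mol over the calculated value and counts as a hit.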